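Two bonds have to form and two have to break in `C[CH2:1][OH:7].C[C:4](C)=[N:5]c1cccnc1>>C[CH:1]=[O:7].C[CH:4](C)[NH:5]c1cccnc1`: H1-C4 and H7-N5 form, H1-C1 and O7-H7 break. So H1 goes from C1 to C4, and H7 goes from O7 to N5. Look at the heavy atoms as well: C1-O7 rises to a double bond and C4-N5 drops to a single bond. C1 keeps its methyl group, C4 keeps its two methyl groups, and N5 keeps its ring. That ring has six members, one of them a nitrogen.

As drawn, from left to right, this step is an uncatalysed transfer of two hydrogens from an alcohol to an imine.

What is open here? How high is the saddle point between these two ends? And when somebody tells you about the barrier, which number do they mean?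

You need a convention before any energy can be quoted. Unless the sentence names something else, read every energy as electronic energy at ωB97M-V/def2-TZVP on geometries from B3LYP-D3(BJ)/def2-SVP in the gas phase and every barrier as measured from the separated molecules. So where does the saddle point stand? The calculation gives a 29.0 kcal/mol barrier in electronic energy above the separated molecules at ωB97M-V/def2-TZVP//B3LYP-D3(BJ)/def2-SVP in the gas phase. That is our starting rung, the bare electronic energy.

Now bring in the zero-point energy: where does the barrier go? With that term included, the step has a 27.7 kcal/mol barrier in electronic energy with zero-point energy above the separated molecules at ωB97M-V/def2-TZVP//B3LYP-D3(BJ)/def2-SVP in the gas phase. Enthalpy is the next rung, and there the step has a 26.8 kcal/mol barrier in enthalpy above the separated molecules at ωB97M-V/def2-TZVP//B3LYP-D3(BJ)/def2-SVP in the gas phase.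

The free energy of activation is the Gibbs free energy of the saddle point minus that of the reactants, each taken in the chosen standard state. In its harmonic form the saddle point carries a 41.0 kcal/mol barrier in free energy (harmonic, 1 atm) above the separated molecules at ωB97M-V/def2-TZVP//B3LYP-D3(BJ)/def2-SVP in the gas phase. Does the treatment of the low modes move it? With the low modes after Grimme, the same saddle point carries a 41.3 kcal/mol barrier in free energy (low modes after Grimme, 1 atm) above the separated molecules at ωB97M-V/def2-TZVP//B3LYP-D3(BJ)/def2-SVP in the gas phase.

And the standard state? On the other standard state, the harmonic treatment yields a 39.1 kcal/mol barrier in free energy (harmonic, 1 M) above the separated molecules at ωB97M-V/def2-TZVP//B3LYP-D3(BJ)/def2-SVP in the gas phase. The low-mode treatment on that standard state yields a 39.4 kcal/mol barrier in free energy (low modes after Grimme, 1 M) above the separated molecules at ωB97M-V/def2-TZVP//B3LYP-D3(BJ)/def2-SVP in the gas phase. Keep in mind that every one of these barriers belongs to one saddle point, and when you quote one, say which.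

Where does the step lead? The step has a -4.2 kcal/mol reaction energy in electronic energy between the minima at the two ends of the path at ωB97M-V/def2-TZVP//B3LYP-D3(BJ)/def2-SVP in the gas phase. The geometry method reports a -3.9 kcal/mol reaction energy in electronic energy between the minima at the two ends of the path at B3LYP-D3(BJ)/def2-SVP in the gas phase.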